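The question: what path does the step `C[CH2:10][CH2:6][OH:7].O[NH:5][CH:1]=[O:9]>>[O:7]=[CH2:6].C[CH2:10][CH:1]([OH:9])[NH:5]O` take from its reactant end to its product end?

Two bonds have to be made, C10-C1 and H7-O9, and two have to be broken, C6-C10 and O7-H7. The labels locate them in the partners. In `C[CH2:10][CH2:6][OH:7]` a chain of three carbons ends at C6, C6 carries O7, and O7 carries H7; C10 is the carbon next to C6, and it bears the methyl end of the chain. In `O[NH:5][CH:1]=[O:9]` C1 carries a double bond to O9 and a single bond to N5, and N5 bears a hydroxyl group.

Read across the arrow, the drawn structures give several atoms a new partner. H7 leaves O7 and ends on O9. C10 leaves C6 and ends on C1, taking the methyl end with it. C6-O7 rises to a double bond, and C6 and O7 depart as `[O:7]=[CH2:6]`. C1-O9 drops to a single bond, and C1, now joined to C10, O9 and N5, stands in `C[CH2:10][CH:1]([OH:9])[NH:5]O`.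

Six of the seven named atoms form a ring at the transition state: C10, C1, O9, H7, O7 and C6. N5 stands outside that ring.

Four questions are open. In what manner does the path run? Where on it does the transition state lie? How high is that point? And how far has each of the four bonds come there?

Unless something else is named, an energy here is an electronic energy at B3LYP-D3(BJ)/def2-SVP in the gas phase, and a barrier is counted from the complex of the two partners. By bond order is meant the Wiberg bond order in the IAO basis.

Take the manner of the path to begin with: the path runs in one stage. Take the position next. The transition state comes at 43% of the stretch of the path in which the bonds change, and judged by how far the bond changes have come, the transition state is central.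

The ring at that point holds all four bonds in question, so the lengths and bond orders around it are the thing to read. At 43% of the stretch of the path in which the bonds change the electronic energy at B3LYP-D3(BJ)/def2-SVP in the gas phase is 87.8 kcal/mol above the complex of the two partners, with C10-C1 at 2.23 Å (bond order 0.40), H7-O9 at 1.13 Å (0.50), C6-C10 at 2.27 Å (0.38), O7-H7 at 1.26 Å (0.36). In the calculation the climb to this point comes out as a barrier of 87.8 kcal/mol in electronic energy above the complex of the two partners at B3LYP-D3(BJ)/def2-SVP in the gas phase, and beside it stands a barrier of 91.0 kcal/mol in electronic energy above the complex of the two partners at ωB97M-V/def2-TZVP//B3LYP-D3(BJ)/def2-SVP in the gas phase.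

How do the four bonds stand against one another there? C6-C10 is further along than C10-C1 at the transition state. At the transition state, C6-C10 and O7-H7 are about equally far along, and O7-H7 and H7-O9 are about equally far along at the transition state.

And where does each bond pass the middle of its change? Of the two bonds that break, C6-C10 is half changed at 38% of the stretch of the path in which the bonds change, and O7-H7 is half changed at 41% of that stretch. Of the two that form, H7-O9 is half changed at 41% of that stretch, and C10-C1 is half changed at 47% of that stretch.

What remains to look at is the same four bonds at the closing edge of the stretch: C10-C1 and H7-O9 on the forming side, C6-C10 and O7-H7 on the breaking side. At 99% of the stretch of the path in which the bonds change the electronic energy at B3LYP-D3(BJ)/def2-SVP in the gas phase is 50.9 kcal/mol above the complex of the two partners, with C10-C1 at 1.65 Å (bond order 0.93), H7-O9 at 0.98 Å (0.75), C6-C10 at 2.64 Å (0.03), O7-H7 at 1.64 Å (0.11). The point at 99% of that stretch is not the path's end: its energy stands 23.9 kcal/mol above the minimum at the product end of the path. For the whole step the calculation gives a reaction energy in electronic energy between the minima at the two ends of the path at B3LYP-D3(BJ)/def2-SVP in the gas phase that comes to 27.0 kcal/mol.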